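Look at the two dienes with me before any number comes in. The amino member is `C/[CH:3]=[C:5](/C)[C:4](N)=[CH2:8]`, the hydroxy member `C/[CH:3]=[C:5](/C)[C:4](O)=[CH2:8]`. What has to happen? The two ends of the four-carbon chain, C3 and C8, join, and a ring of four atoms results, as in `C/[CH:3]=[C:5](/C)[C:4](N)=[CH2:8]>>C[CH:3]1[CH2:8][C:4](N)=[C:5]1C`. C3-C8 forms. C3 bears a methyl group, C5 bears another, and C8 is an unsubstituted methylene end. Where does the varied group sit? On C4, an inner carbon of the chain, directly next to C8. C4 itself takes part in no new bond between the chain ends.

What would you expect from that? The forecaster reasoned that both groups push a lone pair toward C8. It reasoned that such a push should help the closing chain at the transition state. The forecaster thought the nitrogen lone pair would be given up more readily than the oxygen one. It reasoned that the stronger push should also hold the open diene down, but it expected the effect at the transition state to outweigh this. The forecaster argued that the group would stay conjugated with the developing C4-C5 double bond of the ring.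

Now you need energies, and here energies are given in electronic energy at ωB97M-V/def2-TZVP//B3LYP-D3(BJ)/def2-SVP in the gas phase, unless something else is named, and a barrier is counted from the minimum at the reactant end of the path. How high are the two climbs? On that question, the blind forecast that the amino member would have the lower barrier does not hold: the barrier in electronic energy above the minimum at the reactant end of the path at ωB97M-V/def2-TZVP//B3LYP-D3(BJ)/def2-SVP in the gas phase for the amino member, 45.2 kcal/mol, and that for the hydroxy member, 46.1 kcal/mol, are about the same. Set side by side, the barrier in electronic energy above the minimum at the reactant end of the path at ωB97M-V/def2-TZVP//B3LYP-D3(BJ)/def2-SVP in the gas phase of the hydroxy member and that of the amino member lie 0.9 kcal/mol apart, which counts as about the same.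

Next you look at the two transition states. One word on terms: bond orders are Wiberg bond orders in the IAO basis, at B3LYP-D3(BJ)/def2-SVP. C3-C8 is the bond next to the varied group. How far has it come? The calculation finds that the share of its change in bond order that C3-C8 has made at the transition state of the amino member, 56%, and that at the transition state of the hydroxy member, 55%, are about the same. As for the place along the path, the transition state is central in both members. And where does the step end? The calculation finds that the reaction energy in electronic energy between the minima at the two ends of the path at ωB97M-V/def2-TZVP//B3LYP-D3(BJ)/def2-SVP in the gas phase for the amino member, 3.5 kcal/mol, and that for the hydroxy member, 4.3 kcal/mol, are about the same.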